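I start with what the forecaster could see: the structures, the bonds that change, the level and the medium. It could see no number from the calculation.

The step as drawn is `C/[N:4]=[N+:5](\C)[N-:6]C(=O)C(F)(F)F.C1C[CH:7]=[CH:9]O1>>C[N:4]1[N:5](C)[N:6](C(=O)C(F)(F)F)[C@H:7]2CCO[C@@H:9]12`. As drawn, from left to right, this step is a 1,3-dipolar cycloaddition of an azimine to an alkene. Partner A is `C/[N:4]=[N+:5](\C)[N-:6]C(=O)C(F)(F)F`, which bears N4, N5 and N6, and partner B is `[CH:7]1=[CH:9]OCC1`, which bears C7 and C9.

I read the structures. N4 bears a methyl group. N5 bears the other methyl group and the formal plus charge. N6 bears the formal minus charge and the trifluoroacetyl group. Partner B is a five-membered ring. C9 is bonded to the ring oxygen, and C7 is joined to C9 by the double bond. Two bonds form: N4-C9 and N6-C7. N4-N5 drops to a single bond, and C9-C7 drops to a single bond.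

The forecaster reasoned that the acyl group would make N6 a weak nucleophile. It reasoned that the free lone pair of N4 would make that atom the more nucleophilic end of the dipole. It expected N4 to pair with C9 beside the ring oxygen. It expected N4-C9 to be well on its way at the transition state and N6-C7 to trail by a clear margin. The forecaster concluded that the average progress of the two bonds would make the transition state central. The forecaster argued that the trifluoroacetyl group on the dipole and the oxygen on the alkene would make a good donor-acceptor match. It expected the already bent dipole to need less reshaping. Both points should ease the barrier.

Now I leave the forecast and go to the saddle point. The optimised structure has N4-C9 measuring 2.06 Å at the transition state. The forecast of 2.08 Å for N4-C9 was 0.02 Å too long, which counts as a hit.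

Now the other new bond. The same structure has N6-C7 measuring 2.21 Å. The forecast of 2.45 Å for N6-C7 was 0.24 Å too long.

Where do these bonds end up? The path closes with N4-C9 measuring 1.45 Å at the product end of the path and N6-C7 measuring 1.48 Å.

I turn to bond orders. Here, by bond order is meant the Wiberg bond order in the IAO basis, by charge the IAO charge, at B3LYP-D3(BJ)/def2-SVP. The new bonds stand at a bond order of 0.39 for N4-C9 at the transition state and a bond order of 0.31 for N6-C7. The old double bonds show a bond order of 1.30 for N4-N5 and a bond order of 1.39 for C9-C7.

How far along is all this? N4-C9 stands at 40% of its change in bond order, and N6-C7 stands at 32% of its change in bond order. On average the two forming bonds stand at 36% of their change in bond order. The blind forecast that the transition state would be central does not hold: the transition state is early.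

I commit to that and move on to charge. Partner A has taken up 0.18 e of charge at the transition state, and partner B has given up 0.18 e of charge at the transition state. Then the orbitals of the two partners. The gap from the HOMO of partner B to the LUMO of partner A at B3LYP-D3(BJ)/def2-SVP, 3.0 eV, is smaller than the gap from the HOMO of partner A to the LUMO of partner B at B3LYP-D3(BJ)/def2-SVP, 8.0 eV.

Now the energy. What follows is electronic energy at ωB97M-V/def2-TZVP on geometries from B3LYP-D3(BJ)/def2-SVP in the gas phase wherever nothing else is named, with each barrier counted from the complex of the two partners. I split the climb into its parts. The 10.6 kcal/mol of electronic energy to distort partner A, the 8.9 kcal/mol of electronic energy to distort partner B and the electronic interaction energy of -17.3 kcal/mol between them add up to the barrier of 2.2 kcal/mol in electronic energy above the separated molecules at B3LYP-D3(BJ)/def2-SVP in the gas phase.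

Then the whole step. It carries a reaction energy in electronic energy between the minima at the two ends of the path at ωB97M-V/def2-TZVP//B3LYP-D3(BJ)/def2-SVP in the gas phase that comes to -33.3 kcal/mol.

One height remains. The calculation gives a barrier of 22.0 kcal/mol in electronic energy above the complex of the two partners at ωB97M-V/def2-TZVP//B3LYP-D3(BJ)/def2-SVP in the gas phase. The blind forecast of 14.0 kcal/mol for the barrier in electronic energy above the complex of the two partners at ωB97M-V/def2-TZVP//B3LYP-D3(BJ)/def2-SVP in the gas phase was 8.0 kcal/mol too low.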